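`C[C@H:3]1[CH:7]=[C:9](c2cccc(Cl)c2)[CH2:5][N:2]=[N:6]1`

Both reactants are drawn as the same six-membered ring. C3 carries a methyl group and is bonded to N6, C5 is a methylene carbon bonded to N2, N2 and N6 share a double bond, and C7 and C9 share the other double bond. The one change is the group on C9: a 3-chlorophenyl ring in `C[C@H]1C=C(c2cccc(Cl)c2)CN=N1` and a trifluoroacetyl group in `C[C@@H]1C=C(C(=O)C(F)(F)F)CN=N1`. The whole step, drawn for the 3-chlorophenyl member, is `C[C@H:3]1[CH:7]=[C:9](c2cccc(Cl)c2)[CH2:5][N:2]=[N:6]1>>C/[CH:3]=[CH:7]\[C:9](c1cccc(Cl)c1)=[CH2:5].[N:2]#[N:6]`. C3-N6 and C5-N2 break and dinitrogen leaves. C3-C7 and C9-C5 rise to double bonds and N2-N6 to a triple bond, while C7-C9 drops to a single bond. C9 breaks no bond to any neighbour, yet it stands in two bonds that change order, and it is joined directly to C5, one of the two carbons that lose a nitrogen.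

From the structures one would expect the group on C9 to end up conjugated with the diene as it develops. The forecaster reasoned that the carbonyl of the trifluoroacetyl group would draw electron density from that developing system and steady the transition state. It thought the trifluoromethyl group would sharpen this effect. The forecaster expected the aryl ring to twist partly out of the plane and give only partial help. The forecaster concluded that the trifluoroacetyl member would have the lower barrier, and it guessed a figure for the gap.

The level is ωB97M-V/def2-TZVP//B3LYP-D3(BJ)/def2-SVP in the gas phase and the energies are given in electronic energy, unless something else is named; a barrier is counted from the reactant at its lowest located minimum. The blind forecast that the trifluoroacetyl member would have the lower barrier holds: the barrier in electronic energy above the reactant at its lowest located minimum at ωB97M-V/def2-TZVP//B3LYP-D3(BJ)/def2-SVP in the gas phase for the 3-chlorophenyl member, 17.8 kcal/mol, is higher than that for the trifluoroacetyl member, 16.2 kcal/mol. On the size of the gap, the blind forecast of 1.5 kcal/mol for the gap by which the trifluoroacetyl member would lie below the other, both barriers taken in electronic energy above the reactant at its lowest located minimum at ωB97M-V/def2-TZVP//B3LYP-D3(BJ)/def2-SVP in the gas phase, came out 0.1 kcal/mol too small, which counts as a hit. Read from one member to the other in the calculation, the barrier in electronic energy above the reactant at its lowest located minimum at ωB97M-V/def2-TZVP//B3LYP-D3(BJ)/def2-SVP in the gas phase of the 3-chlorophenyl member lies 1.6 kcal/mol above that of the trifluoroacetyl member. Beside that pair stands a further comparison, in which the barrier in electronic energy above the reactant at its lowest located minimum at B3LYP-D3(BJ)/def2-SVP in the gas phase for the trifluoroacetyl member, 12.0 kcal/mol, is lower than that for the 3-chlorophenyl member, 13.9 kcal/mol.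

What happens at each transition state? Bond orders are Wiberg bond orders in the IAO basis and charges are IAO charges, at B3LYP-D3(BJ)/def2-SVP. The group stands on C9, and C5 is the neighbouring carbon. The bond to ask about next is C5-N2. C5-N2 at the transition state of the trifluoroacetyl member, 1.72 Å, is shorter than that bond at the transition state of the 3-chlorophenyl member, 1.82 Å. At its nitrogen end, the charge on N2 at the transition state of the trifluoroacetyl member, -0.03 e, is more positive than that at the transition state of the 3-chlorophenyl member, -0.06 e.

C3 lies on the other side of C7, two bonds from C9. That leaves C3-N6. C3-N6 at the transition state of the 3-chlorophenyl member, 1.90 Å, is shorter than that bond at the transition state of the trifluoroacetyl member, 1.97 Å. The two members are about the same in the charge on C3 and the charge on N6, all at the transition state.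

Within one member the two breaking bonds can be set against each other. For the 3-chlorophenyl ring, C5-N2 at the transition state of the 3-chlorophenyl member, 1.82 Å, is shorter than C3-N6, 1.90 Å, and C3-N6 and C5-N2 are about equally far along at the transition state of the 3-chlorophenyl member. With the trifluoroacetyl group, C5-N2 at the transition state of the trifluoroacetyl member, 1.72 Å, is shorter than C3-N6, 1.97 Å. As for the position along the path, the transition state is central in both members. Where the step ends, the reaction energy in electronic energy between the separate, relaxed molecules of the two sides at ωB97M-V/def2-TZVP//B3LYP-D3(BJ)/def2-SVP in the gas phase for the trifluoroacetyl member, -33.1 kcal/mol, and that for the 3-chlorophenyl member, -33.3 kcal/mol, are about the same.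

Does the C5-N2 distance go along with the barrier in this pair?

In this pair the lower barrier in electronic energy above the reactant at its lowest located minimum at ωB97M-V/def2-TZVP//B3LYP-D3(BJ)/def2-SVP in the gas phase goes with the shorter C5-N2 distance at the transition state.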